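`C[C:6](C)=[O+:4][O-:9].CCC(C)(C)[SH:3]`

Two methyl groups sit on C6, the carbon of the carbonyl oxide, and C6 has a double bond to O4. O4 carries the formal positive charge and is joined to O9, the end oxygen, which carries the formal negative charge. On the other side, the thiol has a single hydrogen, H3, on S3, and S3 sits on a tertiary carbon that bears two methyl groups and an ethyl group.

Drawn out, the reaction is `C[C:6](C)=[O+:4][O-:9].CCC(C)(C)[SH:3]>>CCC(C)(C)[S:3][C:6](C)(C)[O:4][OH:9]`. The step drawn here, read from left to right, is an addition of the S-H bond of a single thiol molecule across a carbonyl oxide, computed in the gas phase.

Two bonds form, C6-S3 and O9-H3, and S3-H3 breaks. C6-O4 drops to a single bond. Reading the product, H3 ends up on O9 and S3 ends up on C6, so C6 holds four single bonds: two to the methyl carbons, one to S3 and one to O4. The two methyl groups on C6 and the alkyl group on S3 stay in place as drawn, and the two oxygens stay joined in a chain. For anyone planning with this pair, the open matters are how high the climb is and how the three bonds move against one another.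

What follows is electronic energy at B3LYP-D3(BJ)/def2-SVP in the gas phase, with each barrier counted from the complex of the two partners, wherever nothing else is named. The bond orders are of Wiberg's kind, in the IAO basis and the charges are IAO charges. Start with the three bonds C6-S3, O9-H3 and S3-H3. At 2% of the stretch of the path in which the bonds change, the electronic energy at B3LYP-D3(BJ)/def2-SVP in the gas phase is 1.9 kcal/mol above the complex of the two partners, with C6-S3 at 2.95 Å (bond order 0.07), O9-H3 at 1.84 Å (0.10), S3-H3 at 1.38 Å (0.88).

Where does the transition state lie? The transition state is reached at 34% of the stretch of the path in which the bonds change. How high is that saddle point? The calculation gives a 4.1 kcal/mol barrier at B3LYP-D3(BJ)/def2-SVP in the gas phase, in electronic energy, above the complex of the two partners, beside a 6.4 kcal/mol barrier at ωB97M-V/def2-TZVP//B3LYP-D3(BJ)/def2-SVP in the gas phase, in electronic energy, above the complex of the two partners. How far have the three bonds moved at that saddle point? At the transition state the three forming and breaking bonds stand, on average, at 27% of their change in bond order; under 40% counts as early and over 60% as late, so it is early; the per cent of the stretch measures something else, the place on the way. How do O9-H3 and S3-H3 stand against each other there? O9-H3 and S3-H3 are about equally far along at the transition state.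

Do O9-H3 and S3-H3 change together or one after the other? Along the path O9-H3 and S3-H3 change together. Where does each bond reach the middle of its change? C6-S3 is half changed at 44% of the stretch of the path in which the bonds change, O9-H3 is half changed at 39% of that stretch and S3-H3 is half changed at 40% of that stretch. For the profile as a whole, the path has a single stage.

Now look again at C6-S3, O9-H3 and S3-H3. At 97% of the stretch of the path in which the bonds change, the electronic energy at B3LYP-D3(BJ)/def2-SVP in the gas phase is 19.8 kcal/mol below the complex of the two partners, with C6-S3 at 2.04 Å (bond order 0.85), O9-H3 at 0.99 Å (0.78), S3-H3 at 2.19 Å (0.11). At 97% of that stretch the path is not yet at its end: the energy there lies 6.7 kcal/mol above the minimum at the product end of the path. For the whole step, the calculation finds a reaction energy of -26.5 kcal/mol at B3LYP-D3(BJ)/def2-SVP in the gas phase, in electronic energy, between the minima at the two ends of the path.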